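How hard is this rearrangement of a small amino aldehyde, and how close could somebody get from the structures alone?

Let us take it slowly, and start with what the forecaster had in hand. The forecaster could see the two structures, the bonds that change, the level, the medium and what was asked. It could see no number of the calculation. You can stand in the same place, so here is the step as drawn: `C[CH:5](N)[CH2:8][CH:6]=O>>C[C:5](N)([CH:6]=O)[CH3:8]`.

Read the drawing atom by atom. In the reactant, C5 carries a methyl group, an amino group and H5, and C8 is a methylene carbon between C5 and the formyl carbon C6. In the product, C5 carries the methyl group, the amino group, the formyl group and C8, and C8 has become a second methyl group with the former H5 on it. Two bonds form, C5-C6 and C8-H5, and two break, C5-H5 and C8-C6. C5 and C8 stay bonded to each other, and the formyl group and H5 trade places across that link.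

Now think along with the forecaster. The forecaster reasoned that the two groups would pass each other in one concerted double migration. It argued that such a double shift in a neutral, closed-shell molecule would be costly, with both groups bonded partly to two carbons at once. The forecaster expected some help from partial charge separation. The amino group should donate into C5 as the hydrogen departs with some hydride character, and the carbonyl should accept charge as C6 bridges. It judged that this polarization should lower the cost, but that the step would stay out of reach under ordinary conditions.

The forecaster then turned to the geometry. It pictured H5 bridging C5 and C8 with C8-H5 stretched past a normal carbon-hydrogen bond. It reasoned that the bridging carbon C6 would bond over longer distances, so C5-C6 should be stretched past a normal single bond as well. The forecaster assumed that reactant and product would be of similar stability as neutral amino aldehydes. It concluded that the transition state should be balanced between them, at the centre of the path.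

With that reasoning laid out, we can open the calculation. A word on the terms, so that you can read each energy properly: unless something else is named, an energy here is an electronic energy at ωB97M-V/def2-TZVP on geometries from B3LYP-D3(BJ)/def2-SVP in the gas phase, and a barrier is counted from the minimum at the reactant end of the path.

Begin with the height of the climb. The barrier in electronic energy above the minimum at the reactant end of the path in the gas phase, always with the saddle point and the minima on both sides as optimised at B3LYP-D3(BJ)/def2-SVP, comes to 85.6 kcal/mol at B3LYP-D3(BJ)/def2-SVP, 83.4 kcal/mol at M06-2X/def2-TZVP and 84.8 kcal/mol at ωB97M-V/def2-TZVP. The blind forecast of 62.0 kcal/mol for the barrier in electronic energy above the minimum at the reactant end of the path at ωB97M-V/def2-TZVP//B3LYP-D3(BJ)/def2-SVP in the gas phase came out 22.8 kcal/mol too low. For the step from end to end, the calculation arrives at a reaction energy of -4.0 kcal/mol in electronic energy between the minima at the two ends of the path at ωB97M-V/def2-TZVP//B3LYP-D3(BJ)/def2-SVP in the gas phase. At this level the step runs further downhill than the forecaster's guess of similar stability suggested.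

Next, the geometry of the saddle point, where the reacting atoms form a ring of four atoms. Take the new bond to the hydrogen. In the optimised structures the path ends on a C8-H5 distance of 1.10 Å at the product end of the path and passes through a C8-H5 distance of 1.31 Å at the transition state. The forecast of 1.35 Å for C8-H5 came out 0.04 Å too long, which counts as a hit.

The new carbon-carbon bond deserves the same look. Its computed values are a C5-C6 distance of 1.53 Å at the product end of the path and a C5-C6 distance of 1.67 Å at the transition state. The forecast of 2.05 Å for C5-C6 came out 0.38 Å too long.

You will want the two breaking bonds beside these. The path opens on a C5-H5 distance of 1.10 Å at the reactant end of the path and a C8-C6 distance of 1.51 Å. The saddle point then has a C5-H5 distance of 1.28 Å at the transition state and a C8-C6 distance of 1.54 Å.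

Distances alone leave one question open, so we need a second measure for the look of the transition state. By bond order is meant the Wiberg bond order in the IAO basis, by charge the IAO charge, at B3LYP-D3(BJ)/def2-SVP. The two bonds that form appear with C8-H5 with a bond order of 0.42 at the transition state and C5-C6 with a bond order of 0.67. The two that break appear with C5-H5 with a bond order of 0.46 and C8-C6 with a bond order of 0.88.

Turn those bond orders into progress, bond by bond. C8-H5 stands at 44% of its change in bond order, and C5-C6 stands at 71% of its change in bond order. C5-H5 stands at 50% of its change in bond order, and C8-C6 stands at 13% of its change in bond order. Along the path the bonds change in one stage, and along the path C8-C6 lags behind C5-C6. On average the four forming and breaking bonds stand at 44% of their change in bond order at the transition state. The blind forecast that the transition state would be central holds: this is a central transition state.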